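Let me start with what the forecaster had in front of it. It saw the structures, the bonds that change, the level, the medium and the question. It saw no number of the calculation: no energy, no length, no bond order. I begin from the same place, with the reaction as drawn: `CCC(=O)[N-:2][N+:5](C)=[CH2:1].c1coc([C:6]#[CH:9])c1>>CCC(=O)[N:2]1[N:5](C)[CH2:1][CH:9]=[C:6]1c1ccco1`.

The step drawn here, read from left to right, is a 1,3-dipolar cycloaddition of an azomethine imine to an alkyne.

Partner A is `[CH2:1]=[N+:5](C)[N-:2]C(=O)CC`, which bears C1, N2 and N5, and partner B is `[CH:9]#[C:6]c1ccco1`, which bears C6 and C9.

I read the drawing atom by atom. In partner A, the methylene end C1 is doubly bonded to the cationic N5, and N5 carries a methyl group. N5 is joined to the anionic N2, and N2 bears an acyl group. In partner B, C6 carries the furan ring and C9 is the terminal carbon of the triple bond. Two bonds form: C1-C9 and N2-C6. C1-N5 drops to a single bond. C9-C6 is drawn triple on the left and double on the right. The product as drawn holds a five-membered ring. That settles the connectivity, and I move on.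

Now the forecaster's reasoning. The forecaster reasoned that the furan ring would stabilize positive character at C6. It expected C9 to be the more nucleophilic end of the alkyne. The forecaster judged that C1 would be the electrophilic end of the dipole. It expected C1-C9 to be further along at the transition state. It expected N2-C6 to stay long because the acyl group on N2 would spread the negative charge. The forecaster guessed a length for each of these two bonds. It reasoned that a strongly exothermic closure with long forming bonds would make the transition state early. The forecaster thought a reactive dipole and an alkyne activated by the furan ring should keep the barrier within reach, and it guessed a value.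

Now the calculation, one item at a time. I start at the saddle point with the bond at C9. The optimised structure has a C1-C9 distance of 2.15 Å at the transition state. The forecast of 2.15 Å for C1-C9 is exactly the calculated value and counts as a hit.

I go on to the bond at N2. Next comes an N2-C6 distance of 2.60 Å. The forecast of 2.40 Å for N2-C6 is 0.20 Å shorter than the calculated value.

For scale, I look at the closed ring, which has a C1-C9 distance of 1.51 Å at the product end of the path and an N2-C6 distance of 1.42 Å.

Next I want bond orders. The charges are IAO charges and the bond orders are of Wiberg's kind, in the IAO basis, at B3LYP-D3(BJ)/def2-SVP. The saddle point carries a C1-C9 bond order of 0.34 at the transition state and an N2-C6 bond order of 0.14. C1-C9 has made 33% of its change in bond order. N2-C6 has made 14% of its change in bond order. The two forming bonds have made 23% of their change in bond order on average. At the transition state, N2-C6 is less advanced than C1-C9.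

Where on the path does that place the saddle point? The blind forecast that the transition state would be early holds: the transition state is early.

The energies remain, and I fix the convention now. Unless something else is named, barriers are counted from the separated molecules and given in electronic energy with zero-point energy, in the gas phase, at ωB97M-V/def2-TZVP//B3LYP-D3(BJ)/def2-SVP. The overall step comes with a -59.2 kcal/mol reaction energy in electronic energy with zero-point energy between the separate, relaxed molecules of the two sides at ωB97M-V/def2-TZVP//B3LYP-D3(BJ)/def2-SVP in the gas phase.

Now the climb. Level after level on the same structures (the saddle point and the minima on both sides, from B3LYP-D3(BJ)/def2-SVP), the barrier in electronic energy with zero-point energy above the separated molecules in the gas phase reads 6.6 kcal/mol at B3LYP-D3(BJ)/def2-SVP, 13.4 kcal/mol at M06-2X/def2-TZVP, 6.2 kcal/mol at PBE0-D3(BJ)/def2-SVP, 8.9 kcal/mol at PBE0-D3(BJ)/def2-TZVP and 12.9 kcal/mol at ωB97M-V/def2-TZVP. The blind forecast of 16.0 kcal/mol for the barrier in electronic energy with zero-point energy above the separated molecules at ωB97M-V/def2-TZVP//B3LYP-D3(BJ)/def2-SVP in the gas phase lies 3.1 kcal/mol over the calculated value.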